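In `CN(C)/[CH:8]=[CH:3]/[CH2:5][CH2:2]/[CH:9]=[CH:4]/C` a dimethylamino group sits on C8, the outer end of one double bond, and a methyl group sits on C4, the outer end of the other. Between the two double bonds lie the methylene carbons C5 and C2, joined to each other; C5 is attached to C3 and C2 to C9. The chain thus runs C8, C3, C5, C2, C9, C4. In the product `CN(C)[C@@H:8]([C@H:4](C)[CH:9]=[CH2:2])[CH:3]=[CH2:5]` the two substituted carbons are bonded to each other and each carries a vinyl group. Reading one structure against the other gives the changes: C4-C8 forms and C2-C5 breaks. C3-C8 drops to a single bond and C4-C9 drops to a single bond, while C5-C3 rises to a double bond and C9-C2 rises to a double bond. C8 and C4 become stereocentres in the same step. At the saddle point the six reacting atoms form a ring, and the optimised structure has it as a chair.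

How high is the barrier of this reorganisation, and how does the number depend on the level at which the energy is evaluated? The convention comes before any number: what follows is electronic energy at B3LYP-D3(BJ)/def2-SVP in the gas phase wherever nothing else is named, with each barrier counted from the reactant at its lowest located minimum. The saddle point and the minima on both sides were optimised at this level, and every other level named below is a single point on those geometries.

The shifts come one level after another, in the order of the levels' names. On the dispersion term, at B3LYP-D3(BJ)/def2-SVP, in electronic energy, the D3(BJ) dispersion term lowers the barrier, counted from the reactant at its lowest located minimum, by 5.4 kcal/mol. As for the basis set, in electronic energy in the gas phase, the change from B3LYP-D3(BJ)/def2-SVP to B3LYP-D3(BJ)/6-31G(d)//B3LYP-D3(BJ)/def2-SVP moves the barrier, counted from the reactant at its lowest located minimum, by 0.2 kcal/mol, which counts as about the same. Next, in electronic energy in the gas phase, the change from B3LYP-D3(BJ)/def2-SVP to M06-2X/6-311+G(d,p)//B3LYP-D3(BJ)/def2-SVP raises the barrier, counted from the reactant at its lowest located minimum, by 3.5 kcal/mol. Then, in electronic energy in the gas phase, the change from B3LYP-D3(BJ)/def2-SVP to PBE0-D3(BJ)/def2-TZVP//B3LYP-D3(BJ)/def2-SVP raises the barrier, counted from the reactant at its lowest located minimum, by 2.6 kcal/mol. At the end of the series, in electronic energy in the gas phase, the change from B3LYP-D3(BJ)/def2-SVP to ωB97X-D/6-311+G(d,p)//B3LYP-D3(BJ)/def2-SVP raises the barrier, counted from the reactant at its lowest located minimum, by 6.3 kcal/mol.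

What are the barriers themselves? For the chair saddle point, on the geometries optimised at B3LYP-D3(BJ)/def2-SVP, the saddle point's and those of the minima on both sides, the barrier in electronic energy above the reactant at its lowest located minimum in the gas phase comes to 36.9 kcal/mol at B3LYP-D3(BJ)/def2-SVP, 42.3 kcal/mol at B3LYP/def2-SVP, 36.8 kcal/mol at B3LYP-D3(BJ)/6-31G(d), 40.4 kcal/mol at M06-2X/6-311+G(d,p), 39.5 kcal/mol at PBE0-D3(BJ)/def2-TZVP and 43.2 kcal/mol at ωB97X-D/6-311+G(d,p).

Where does the product stand in energy against the reactant? The geometry's own level yields a 10.4 kcal/mol reaction energy in electronic energy between the separate, relaxed molecules of the two sides at B3LYP-D3(BJ)/def2-SVP in the gas phase. The calculation then gives a 14.1 kcal/mol reaction energy in electronic energy between the separate, relaxed molecules of the two sides at B3LYP/def2-SVP//B3LYP-D3(BJ)/def2-SVP in the gas phase. A further single point gives a 9.5 kcal/mol reaction energy in electronic energy between the separate, relaxed molecules of the two sides at B3LYP-D3(BJ)/6-31G(d)//B3LYP-D3(BJ)/def2-SVP in the gas phase. The next single point returns a 7.5 kcal/mol reaction energy in electronic energy between the separate, relaxed molecules of the two sides at M06-2X/6-311+G(d,p)//B3LYP-D3(BJ)/def2-SVP in the gas phase. After it comes a 10.9 kcal/mol reaction energy in electronic energy between the separate, relaxed molecules of the two sides at PBE0-D3(BJ)/def2-TZVP//B3LYP-D3(BJ)/def2-SVP in the gas phase. The series closes with an 8.2 kcal/mol reaction energy in electronic energy between the separate, relaxed molecules of the two sides at ωB97X-D/6-311+G(d,p)//B3LYP-D3(BJ)/def2-SVP in the gas phase.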